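`CS[C:4](=[S:7])[O:1][CH2:3][CH2:5]C(C)(C)C>>CS[C:4]([SH:7])=[O:1].CC(C)(C)[CH:5]=[CH2:3]`

`CS[C:4](=[S:7])[O:1][CH:3]1CCC[CH2:5]1>>CS[C:4]([SH:7])=[O:1].C1C[CH:3]=[CH:5]C1`

Taken from left to right as drawn, the one reaction is a Chugaev elimination and so is the other.

The two reactions differ in one group, the one on O1: a 3,3-dimethylbutyl group in the 3,3-dimethylbutyl member and a cyclopentyl group in the cyclopentyl member. The left-hand side of each member is a single molecule, in which C4 carries S7 as a thione sulfur, O1 and a methylsulfanyl group. The right-hand side holds two molecules. One is common to both members: C4 carries O1 as a carbonyl oxygen and S7 as a thiol sulfur bearing the former H5. The other is an alkene. H5-S7 forms, while H5-C5 and C3-O1 break. C5-C3 rises to a double bond, O1-C4 rises to a double bond, and C4-S7 drops to a single bond. The changed group thus contains C3 and C5: C3 is the carbon on O1 and C5 is its neighbour. In the 3,3-dimethylbutyl member, a tert-butyl group sits on C5 on both sides, and the alkene ends in C3. The cyclopentyl group is a five-membered carbon ring. In the cyclopentyl member, three other methylene carbons link C3 and C5 on both sides, and the alkene is cyclopentene.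

Reactants and products keep the structures optimised at B3LYP-D3(BJ)/def2-SVP, where their harmonic frequencies are computed as well; which member has the lower, that is the more negative, reaction energy is said only for differences above 1.0 kcal/mol; right-hand side less left-hand side, taken between the separate, relaxed molecules of the two sides: that is either member's reaction energy; neither the level nor the medium changes: each number is a reaction energy at B3LYP-D3(BJ)/def2-SVP in the gas phase; a molecule's zero-point-corrected energy takes in, beside the electronic energy, the energy that its harmonic vibrations keep at absolute zero.

The 3,3-dimethylbutyl member has a reaction energy of 16.5 kcal/mol in electronic energy, the cyclopentyl member one of 12.9 kcal/mol; the difference comes to 3.6 kcal/mol, and the lower value belongs to the cyclopentyl member.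

Taken in the zero-point-corrected energy, the reaction energy is 11.0 kcal/mol in the 3,3-dimethylbutyl member's case and 7.5 kcal/mol in the cyclopentyl member's; the difference comes to 3.5 kcal/mol, and the lower value belongs to the cyclopentyl member.

The difference, the cyclopentyl member's reaction energy less the 3,3-dimethylbutyl member's, is itself a reaction energy: that of a formal exchange, the cyclopentyl member's reaction run forwards and the 3,3-dimethylbutyl member's run backwards.

The 3,3-dimethylbutyl member's reaction energy shifts by -5.5 kcal/mol between electronic energy and the zero-point-corrected energy; the cyclopentyl member's shifts by -5.4 kcal/mol; the difference was -3.6 kcal/mol and becomes -3.5 kcal/mol: a change of 0.1 kcal/mol.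

For this class the count runs over 75 pairs, which draw on 92 reactions: 0.2 kcal/mol is the median size of a difference's change, 5.2 kcal/mol that of a reaction energy's shift; in eight pairs out of ten the change is 0.4 kcal/mol or less; 61 pairs can be ranked in electronic energy, and in the zero-point-corrected energy the ranking is unchanged in 60, reversed in none and lost, as too close, in 1; that count includes this pair.

For one more pair from the class, the difference in the zero-point-corrected energy can be put equal to the one in electronic energy, a rule that is off by 0.4 kcal/mol or less eight times out of ten; the lower member stays the lower in 60 of 61 pairs that can be ranked; single reaction energies are shifted at least twice as much, 5.2 kcal/mol against 0.2 kcal/mol in the median; agreement between the two settings is counted; the accuracy of the harmonic treatment is a separate matter.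

In this pair the difference changes by 0.1 kcal/mol, within the rule's 0.4 kcal/mol; and the cyclopentyl member keeps the lower reaction energy from electronic energy to the zero-point-corrected energy.

How often such an estimate holds was counted on some computed cases of the class; for further cases it may hold less often.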